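Notes to self on `C=C[C:5]#[N+:6][O-:8].C[C:3](C)=[CH:4]Cl>>C=C[C:5]1=[N:6][O:8][C@H:4](Cl)[C:3]1(C)C`. Start with the groups. In `C=C[C:5]#[N+:6][O-:8]` the carbon C5 carries a vinyl group on one side and is triply bonded to N6, which bears a formal positive charge; O8 on N6 bears the negative one. In `C[C:3](C)=[CH:4]Cl` C3 carries two methyl groups, and C4 carries one hydrogen and the chlorine. The new bonds are C5-C3 and O8-C4. In `C=C[C:5]1=[N:6][O:8][C@H:4](Cl)[C:3]1(C)C` a five-membered ring is drawn, with the chlorine on the carbon next to the ring oxygen. At the transition state the reacting atoms form a ring of five atoms.

What would one say without a computer? The forecaster reasoned that the linear dipole would have to bend and that both alkene carbons would have to pyramidalise. It reasoned that joining C5 to the dimethyl-bearing C3 should cost extra, and that the chlorine on C4 should make the alkene a poorer partner for O8. The forecaster concluded that the barrier should lie somewhat above that of an unhindered terminal alkene. For the reaction energy, the forecaster argued that two new single bonds would replace two pi bonds, so a strongly negative value was expected. It thought that the substituents around the new ring would take a bit of that back.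

Convention for what comes next: the level is ωB97M-V/def2-TZVP//B3LYP-D3(BJ)/def2-SVP in the gas phase and the energies are given in electronic energy, unless something else is named; a barrier is counted from the separated molecules. For this saddle point the calculation finds a barrier of 19.5 kcal/mol in electronic energy above the separated molecules at ωB97M-V/def2-TZVP//B3LYP-D3(BJ)/def2-SVP in the gas phase. The blind forecast of 16.0 kcal/mol for the barrier in electronic energy above the separated molecules at ωB97M-V/def2-TZVP//B3LYP-D3(BJ)/def2-SVP in the gas phase came out 3.5 kcal/mol too low. Across the step it comes to a -48.8 kcal/mol reaction energy in electronic energy between the separate, relaxed molecules of the two sides at ωB97M-V/def2-TZVP//B3LYP-D3(BJ)/def2-SVP in the gas phase. On that energy, the blind forecast of -40.0 kcal/mol for the reaction energy in electronic energy between the separate, relaxed molecules of the two sides at ωB97M-V/def2-TZVP//B3LYP-D3(BJ)/def2-SVP in the gas phase came out 8.8 kcal/mol too high.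

Now the same saddle point quoted at other levels: with the saddle point and the minima on both sides kept as optimised at B3LYP-D3(BJ)/def2-SVP, the barrier in electronic energy above the separated molecules in the gas phase comes to 14.6 kcal/mol at B3LYP-D3(BJ)/def2-SVP, 20.0 kcal/mol at M06-2X/6-311+G(d,p), 17.6 kcal/mol at PBE0-D3(BJ)/def2-TZVP, 21.9 kcal/mol at ωB97X-D/def2-TZVP and 19.5 kcal/mol at ωB97M-V/def2-TZVP. Shifts against the geometry's own level, one at a time. Set against B3LYP-D3(BJ)/def2-SVP, PBE0-D3(BJ)/def2-TZVP//B3LYP-D3(BJ)/def2-SVP raises the barrier, counted from the separated molecules, by 3.0 kcal/mol, both in electronic energy in the gas phase. Set against B3LYP-D3(BJ)/def2-SVP, M06-2X/6-311+G(d,p)//B3LYP-D3(BJ)/def2-SVP raises the barrier, counted from the separated molecules, by 5.4 kcal/mol, both in electronic energy in the gas phase. Set against B3LYP-D3(BJ)/def2-SVP, ωB97X-D/def2-TZVP//B3LYP-D3(BJ)/def2-SVP raises the barrier, counted from the separated molecules, by 7.3 kcal/mol, both in electronic energy in the gas phase.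

Then the medium. For toluene, going from the gas phase to a conductor-like polarizable continuum model of toluene at B3LYP-D3(BJ)/def2-SVP, in electronic energy, moves the barrier, counted from the separated molecules, by 0.7 kcal/mol, which counts as about the same. With the other toluene model, going from the gas phase to the SMD (solvation model based on density) continuum model of toluene at B3LYP-D3(BJ)/def2-SVP, in electronic energy, raises the barrier, counted from the separated molecules, by 1.6 kcal/mol. For acetonitrile, going from the gas phase to a conductor-like polarizable continuum model of acetonitrile at B3LYP-D3(BJ)/def2-SVP, in electronic energy, raises the barrier, counted from the separated molecules, by 1.2 kcal/mol. Going from the gas phase to the SMD (solvation model based on density) continuum model of acetonitrile at B3LYP-D3(BJ)/def2-SVP, in electronic energy, raises the barrier, counted from the separated molecules, by 1.2 kcal/mol.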